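`[CH:2]#[N+:8][CH2-:3].CC(C)C(=O)[CH:6]=[CH2:7]>>CC(C)C(=O)[C@@H:6]1[CH2:3][N:8]=[CH:2][CH2:7]1`

`[CH:2]#[N+:8][CH2-:3].C=CC(=O)[CH:6]=[CH2:7]>>C=CC(=O)[C@@H:6]1[CH2:3][N:8]=[CH:2][CH2:7]1`

The pair shown is made of two reactions of a single class: each time, from left to right as drawn, a 1,3-dipolar cycloaddition of a nitrile ylide to an alkene.

Same in both: the left-hand side holds the one nitrile ylide, with C2 at its hydrogen-bearing end, a triple bond from C2 to N8, and N8 joined to the methylene carbon C3. Formal charges there: plus on N8, minus on C3. Beside it stands a ketone with the double bond C7-C6, C6 on the carbonyl carbon and C7 the terminal methylene. Right-hand side, each time: one molecule, a five-membered ring with one nitrogen in it, drawn with no formal charges. New bonds, same for both: C2-C7 forms and C3-C6 forms. C7-C6 drops to a single bond. The ylide's carbon-nitrogen triple bond is a double bond on the right. No bond is gone outright. Ring order: C6, C3, N8, C2, C7, back to C6.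

The changed group: an isopropyl group on the carbonyl carbon in the isopropyl member, a vinyl group there in the vinyl member. The vinyl member's ketone thus has two vinyl groups on one carbonyl carbon, and C6 and C7 belong to one of them. On the left, the changed group is on no atom whose bonds change and next to none: the carbonyl carbon lies between it and C6. On the right, the carbonyl carbon is bonded to ring atom C6, so that one carbon still lies between the changed group and the ring.

Lower means more negative or less positive, and a lower member is named only where the two differ by more than 1.0 kcal/mol; structures are not part of the comparison: reactants and products are those of B3LYP-D3(BJ)/def2-SVP, and so are the harmonic frequencies; one definition serves both members: right-hand side less left-hand side, taken between the separate, relaxed molecules of the two sides; the level B3LYP-D3(BJ)/def2-SVP and the gas phase are common to the four reaction energies; the conditions behind a free energy are an ideal gas at 1 atm for each molecule, and 298.15 K; a product that is one molecule has less free motion than the two reactants had, and only the free energy counts that loss of entropy.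

In electronic energy the isopropyl member shows a reaction energy of -70.2 kcal/mol, the vinyl member one of -70.1 kcal/mol: a difference of 0.1 kcal/mol, too close to call.

The reaction energies in free energy are -52.2 kcal/mol (the isopropyl member) and -54.3 kcal/mol (the vinyl member), so that the vinyl member lies 2.1 kcal/mol lower.

The vinyl member's reaction energy less the isopropyl member's equals the energy of an exchange on paper, in which the vinyl member's reaction runs forwards and the isopropyl member's backwards.

As the kind of energy changes, the isopropyl member's reaction energy shifts by +18.0 kcal/mol, the vinyl member's by +15.8 kcal/mol; the difference was +0.1 kcal/mol and becomes -2.1 kcal/mol: a change of 2.2 kcal/mol.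

The count for this class covers 149 pairs built from 176 reactions: a reaction energy shifts by 19.3 kcal/mol in the median, a difference by 0.6 kcal/mol (sizes only); eight in ten differences change by 1.0 kcal/mol at most; of 115 pairs with a lower member in electronic energy, that member is still the lower in free energy in 103, the other one in none, and the call is too close in 12; this pair is one of the pairs counted for the class.

Looking ahead to the next pair of this class, no correction is applied: the difference in electronic energy is taken over in free energy, and eight times out of ten that misses by 1.0 kcal/mol or less; of the 115 ranked pairs the ranking survives in 103; a difference changes by 0.6 kcal/mol in the median, a reaction energy on its own shifts by 19.3 kcal/mol: at least twice as much; what is measured is the change of the kind of energy, not the error of the harmonic treatment.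

The rule, applied to this pair, misses by 2.2 kcal/mol, outside the 1.0 kcal/mol allowed; and a ranking is possible in free energy (the vinyl member lower) but not in electronic energy.

How often such an estimate holds was counted on some computed cases of the class; for further cases it may hold less often.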